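`C[C:6](=O)[CH:1](C)C.N/[CH:2]=[CH:3]\O`

Four atoms, C1, C2, C3 and C6, make up the ring of reacting atoms at the saddle point of this step: `C[C:6](=O)[CH:1](C)C.N/[CH:2]=[CH:3]\O>>C[C:6](=O)[CH:3](O)[CH:2](N)[CH:1](C)C`. Two carbon-carbon bonds form, a carbon-carbon bond breaks and a carbon-carbon double bond becomes a single bond: this step and the other members of its class, steps that start from two molecules, taken from a public data set and computed anew, share this pattern of bonds. Of a structure only the changing bonds, and which of them have an atom in common, decide on membership; 10 non-hydrogen atoms is the largest member's size.

One partner is a ketone with five carbons and one oxygen. C6 is its carbonyl carbon, and it carries a methyl group, a double bond to oxygen and a single bond to C1. C1 is a branching carbon that bears two methyl groups and one hydrogen. The other partner is a two-carbon alkene with a heteroatom-bearing group at each end. C2 bears an amino group and one hydrogen, and C3 bears a hydroxyl group and one hydrogen. The double bond C3-C2 is drawn with the amino and hydroxyl groups cis to each other. Neither molecule carries a formal charge.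

The bond that goes is the single bond between the carbonyl carbon and the branching carbon: C1-C6 breaks. The ends of the alkene take up these two carbons. C1-C2 forms as a new bond from the branching carbon to the carbon with the amino group. C6-C3 forms as a new bond from the carbonyl carbon to the carbon with the hydroxyl group. C3-C2 drops to a single bond. In the product the two-carbon unit stands between C1 and C6, in an open chain: C3 now bears the hydroxyl group, the acetyl group built on C6, and C2, while C2 bears the amino group, C3 and the branching carbon C1.

One level throughout, B3LYP-D3(BJ)/def2-SVP, geometries and harmonic frequencies included; 298.15 K, ideal gases at 1 atm each; in this class two molecules meet at the saddle point; each barrier is taken from the separated molecules. The Gibbs free energy of activation is the electronic barrier plus the changes in zero-point energy and thermal enthalpy, plus the entropy term, which is minus the temperature times the change in entropy. This step's barrier is 42.1 kcal/mol in electronic energy and 57.1 kcal/mol in free energy: a correction of +15.0 kcal/mol. +15.4 kcal/mol is the entropy term by itself: where two molecules moved and turned freely, one unit does so at the saddle point, and the rest has become vibration. 186 steps of the class are counted: their median correction is +13.8 kcal/mol, and four of five run from +12.2 kcal/mol to +15.2 kcal/mol; this step's correction lies inside that range. Adding 13.8 kcal/mol to the electronic barrier of each of these steps gave the one in free energy to within 1.6 kcal/mol in at least four cases in five: the margin to keep. 42.1 kcal/mol plus 13.8 kcal/mol makes 55.9 kcal/mol; computed: 57.1 kcal/mol; the gap, 1.2 kcal/mol, lies inside the margin. On the same geometries the more reliable ωB97M-V/def2-TZVP gives this step an electronic barrier of 49.5 kcal/mol.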